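`c1ccc([C@H:6]([CH:7]=[CH2:2])[O:3][C:5]#[N:9])cc1>>c1ccc(/[CH:6]=[CH:7]/[CH2:2][N:9]=[C:5]=[O:3])cc1`

`COC[C@H:6]([CH:7]=[CH2:2])[O:3][C:5]#[N:9]>>COC/[CH:6]=[CH:7]/[CH2:2][N:9]=[C:5]=[O:3]`

As drawn, from left to right, either reaction is a [3,3]-sigmatropic rearrangement of an allylic cyanate or thiocyanate to an isocyanate or isothiocyanate.

The phenyl member and the methoxymethyl member share one reacting frame. In each, C6 carries one hydrogen, the oxygen O3 and a vinyl group, whose inner carbon is C7 and whose terminal methylene carbon is C2; O3 is joined to C5, and C5 is triple-bonded to the terminal nitrogen N9. Both reactions make and break the same bonds. A new bond N9-C2 forms and the bond O3-C6 breaks. C5-O3 rises to a double bond, N9-C5 goes from a triple to a double bond, C6-C7 rises to a double bond, and C7-C2 drops to a single bond. At the transition state the reacting atoms O3, C5, N9, C2, C7 and C6 form a ring of six atoms. The one group that is changed sits on C6, an atom of the breaking bond: the phenyl member has a phenyl ring bonded directly to C6, and the methoxymethyl member has there a methylene carbon that carries a methoxy group. Each product is an isocyanate with N9 on C2, and its C6-C7 double bond is drawn trans.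

Both members' barriers are counted from the reactant at its lowest located minimum; both kinds of energy are computed on one set of geometries, optimised at B3LYP-D3(BJ)/def2-SVP, with the harmonic frequencies from there; a gap is called only where it is larger than 1.0 kcal/mol; every barrier below is computed at B3LYP-D3(BJ)/def2-SVP in the gas phase; for the free energies every molecule counts as an ideal gas at 1 atm and 298.15 K. The phenyl member's barrier stands at 9.2 kcal/mol and the methoxymethyl member's at 13.3 kcal/mol in electronic energy: the phenyl member has the lower barrier, by 4.1 kcal/mol. In free energy one finds a barrier of 9.3 kcal/mol for the phenyl member and of 13.2 kcal/mol for the methoxymethyl member: the two lie 3.9 kcal/mol apart, and the phenyl member has the lower barrier. The change from electronic energy to free energy moves the phenyl member's barrier by +0.1 kcal/mol and the methoxymethyl member's by -0.1 kcal/mol: the gap (the methoxymethyl member's barrier less the phenyl member's) goes from +4.1 kcal/mol to +3.9 kcal/mol and so moves by 0.2 kcal/mol. With 206 pairs of 148 reactions of this class counted, 0.6 kcal/mol is the median size of a barrier's move and 0.4 kcal/mol that of a gap's; eight of ten gaps move by 1.1 kcal/mol or less; the order that is called in electronic energy, in 141 pairs, stands in free energy in 125, is turned round in none and is too close to call in 16; this pair is one of those counted. Turning to a further pair of the class, take the gap in electronic energy as the estimate of the gap in free energy, usually to within 1.1 kcal/mol; a single barrier moves further, though by less than twice as much: 0.6 kcal/mol in the median against 0.4 kcal/mol; these numbers leave aside how near the harmonic treatment comes to the truth. This pair's gap moves by 0.2 kcal/mol, within the allowance of 1.1 kcal/mol; the order of the two holds, with the phenyl member the lower in electronic energy as in free energy.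

How often such an estimate holds was counted on some computed cases of the class; for further cases it may hold less often.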